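Start with the drawing: `CS[c:1]1o[cH:2][cH:9][cH:5]1.FC(F)[CH:6]=[O:7]>>CS[C@@:1]12O[C@@H:2]([CH:9]=[CH:5]1)[C@@H:6](C(F)F)[O:7]2`. The ring of `CS[c:1]1[cH:5][cH:9][cH:2]o1` carries a methylthio group on C1, and its other end, C2, bears a hydrogen. The aldehyde `[O:7]=[CH:6]C(F)F` brings in C6 and O7. Two bonds form, C2-C6 and C1-O7. C6-O7 drops to a single bond, C2-C9 and C5-C1 drop to single bonds, and C9-C5 rises to a double bond. The one change in this pair sits on C6, an atom of the new bond C2-C6. One member has a difluoromethyl group there. The 2-chlorophenyl member starts from `O=Cc1ccccc1Cl`.

The forecaster reasoned that how electrophilic C6 is would govern the barrier. The difluoromethyl group should pull density from the carbonyl through its bonds and leave C6 very electrophilic. The aryl ring should stabilize the starting aldehyde by conjugation, and that conjugation would be lost as C6 becomes tetrahedral. The forecaster judged that the aryl group would also take up room against the furan. It expected the difluoromethyl member to have the lower barrier, and it guessed a size for the gap.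

Unless something else is named, an energy here is an electronic energy at ωB97M-V/def2-TZVP on geometries from B3LYP-D3(BJ)/def2-SVP in the gas phase and a barrier is counted from the separated molecules. The blind forecast that the difluoromethyl member would have the lower barrier holds: the barrier in electronic energy above the separated molecules at ωB97M-V/def2-TZVP//B3LYP-D3(BJ)/def2-SVP in the gas phase for the 2-chlorophenyl member, 18.1 kcal/mol, is higher than that for the difluoromethyl member, 12.8 kcal/mol. On the size of the gap, the blind forecast of 3.0 kcal/mol for the gap by which the difluoromethyl member would lie below the other, both barriers taken in electronic energy above the separated molecules at ωB97M-V/def2-TZVP//B3LYP-D3(BJ)/def2-SVP in the gas phase, came out 2.3 kcal/mol too small. Side by side, the barrier in electronic energy above the separated molecules at ωB97M-V/def2-TZVP//B3LYP-D3(BJ)/def2-SVP in the gas phase of the difluoromethyl member lies 5.3 kcal/mol below that of the 2-chlorophenyl member.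

Both members have an endo transition state whose reacting atoms form a ring of six atoms. By bond order is meant the Wiberg bond order in the IAO basis, by charge the IAO charge, at B3LYP-D3(BJ)/def2-SVP. The group stands on C6. The bond to ask about next is C2-C6, set against C1-O7. C2-C6 is further along than C1-O7 at the transition state of the difluoromethyl member. For the other aldehyde, at the transition state of the 2-chlorophenyl member, C1-O7 is less advanced than C2-C6. Across the pair, the two members are about the same in the share of its change in bond order that C2-C6 has made, the share of its change in bond order that C1-O7 has made, the charge on C2, the charge on C1, the charge on C6 and the charge on O7, all at the transition state. On the position along the path, the transition state is central in both members.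

At the end of the step, the reaction energy in electronic energy between the separate, relaxed molecules of the two sides at ωB97M-V/def2-TZVP//B3LYP-D3(BJ)/def2-SVP in the gas phase for the difluoromethyl member, -5.3 kcal/mol, is lower than that for the 2-chlorophenyl member, 0.2 kcal/mol. On the method used for the geometries, the barrier in electronic energy above the separated molecules at B3LYP-D3(BJ)/def2-SVP in the gas phase for the difluoromethyl member, 9.7 kcal/mol, is lower than that for the 2-chlorophenyl member, 16.7 kcal/mol.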